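`[CH:3]#[N+:5][NH-:4].COB(OC)[CH:7]=[CH2:9]`

C3-C7 and N4-C9 are the two bonds to be made in `[CH:3]#[N+:5][NH-:4].COB(OC)[CH:7]=[CH2:9]>>COB(OC)[C@H:7]1[CH:3]=[N:5][NH:4][CH2:9]1`. As drawn, from left to right, this step is a 1,3-dipolar cycloaddition of a nitrile imine to an alkene.

What stands on the left? One molecule is the nitrile imine, a chain of three atoms. C3 carries one hydrogen and is triply bonded to N5, and N5 is singly bonded to N4, which also carries one hydrogen. N5 has a formal positive charge and N4 a formal negative charge. The other molecule is an alkene: C7 carries one hydrogen and a boron atom with two methoxy groups, and C9 is a methylene end.

Which atoms meet? C3 bonds to C7, the alkene carbon bearing boron, and N4 bonds to the methylene carbon C9.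

What is lost on the way to the right side? C7-C9 drops to a single bond, and C3-N5, triple on the left, is drawn double on the right. The drawing shows no link between two atoms cut outright.

What stands on the right? There is one uncharged molecule, with a ring of five atoms running C7, C3, N5, N4, C9. The boron atom with its methoxy groups is the one substituent on the ring apart from hydrogens, and C7, which bears it, is a stereocentre drawn in one configuration.

The comparison is of electronic energies in the gas phase; the two levels differ in how the energy is computed, not in the structures: the geometries are those of B3LYP-D3(BJ)/def2-SVP; by reaction energy is meant the difference between the separate, relaxed molecules of the two sides. The reaction energy of this step is -63.3 kcal/mol at M06-2X/def2-TZVP, -66.0 kcal/mol at ωB97M-V/def2-TZVP; the shift is -2.7 kcal/mol. In this class, with 323 steps counted, the median shift is -3.4 kcal/mol, with eight of ten between -4.1 kcal/mol and -2.9 kcal/mol; this step is among those counted and lies over that span. Given a further step of the class, take 3.4 kcal/mol off the value at M06-2X/def2-TZVP, and the result estimates that step's reaction energy at ωB97M-V/def2-TZVP, give or take 0.7 kcal/mol, as far as that span reaches from the median; what the margin covers is the shift's spread among the counted steps, not the error of either level. This step by the rule: -63.3 kcal/mol less 3.4 kcal/mol comes to -66.7 kcal/mol; the calculation at ωB97M-V/def2-TZVP has -66.0 kcal/mol; the difference, 0.7 kcal/mol, is inside the margin; since the margin is the span's longer side, a step beyond the end nearer the median can still lie inside it.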